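`Cl[C:8]1=[CH:1][CH:4]=[CH:2]C1.FC(F)(F)[CH:5]=[O:6]`

I start with the ring in which the bonds change. At the saddle point the reacting atoms C8, C1, C4, C2, O6 and C5 form a ring of six, and its shape is endo.

Now the molecules. One is `Cl[C:8]1=[CH:1][CH:4]=[CH:2]C1`, a ring of five carbons as drawn. C8 carries the chlorine. The chain C8, C1, C4, C2 holds two double bonds, and a methylene group links C2 back to C8. The other is `FC(F)(F)[CH:5]=[O:6]`. C5 carries the trifluoromethyl group and is doubly bonded to O6.

I go through the changes one at a time. C8-C5 forms. C2-O6 forms. That makes two new bonds. C8-C1 drops to a single bond. C4-C2 drops to a single bond. C5-O6 drops to a single bond. C1-C4 rises to a double bond. The product is `FC(F)(F)[C@H:5]1[C@:8]2(Cl)C[C@@H:2]([CH:4]=[CH:1]2)[O:6]1`, a bicycle with the methylene group as bridge. I commit to that.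

The geometries were optimised at B3LYP-D3(BJ)/def2-SVP: the saddle point and the minima on both sides. The other two levels are single points on those geometries.

What is open? How high is the barrier at the level of the geometries? What does each of the other two levels do to it? And what reaction energy goes with each?

I need a convention before any energy: what follows is electronic energy at B3LYP-D3(BJ)/def2-SVP in the gas phase wherever nothing else is named, with each barrier counted from the separated molecules.

Shifts come next. I take the pair of levels that share a name in their order of basis sets. For the one, in electronic energy in the gas phase, the change from B3LYP-D3(BJ)/def2-SVP to M06-2X/6-311+G(d,p)//B3LYP-D3(BJ)/def2-SVP raises the barrier, counted from the separated molecules, by 2.6 kcal/mol. For the other, in electronic energy in the gas phase, the change from B3LYP-D3(BJ)/def2-SVP to M06-2X/def2-TZVP//B3LYP-D3(BJ)/def2-SVP raises the barrier, counted from the separated molecules, by 5.2 kcal/mol.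

Now the barriers themselves, in the same order. On the geometries optimised at B3LYP-D3(BJ)/def2-SVP, the saddle point's and those of the minima on both sides, the barrier in electronic energy above the separated molecules in the gas phase comes to 8.0 kcal/mol at B3LYP-D3(BJ)/def2-SVP, 10.7 kcal/mol at M06-2X/6-311+G(d,p) and 13.2 kcal/mol at M06-2X/def2-TZVP.

The reaction energies get their own pass. At the level of the geometries the calculation gives a -16.7 kcal/mol reaction energy in electronic energy between the separate, relaxed molecules of the two sides at B3LYP-D3(BJ)/def2-SVP in the gas phase. The next single point yields a -19.6 kcal/mol reaction energy in electronic energy between the separate, relaxed molecules of the two sides at M06-2X/6-311+G(d,p)//B3LYP-D3(BJ)/def2-SVP in the gas phase. I close the list with a -17.2 kcal/mol reaction energy in electronic energy between the separate, relaxed molecules of the two sides at M06-2X/def2-TZVP//B3LYP-D3(BJ)/def2-SVP in the gas phase.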